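`[H]/N=C(\C)C(O[CH3:4])[N+:7]#[C-:6]>>[H]/N=C(\C)C1O[CH2:4][CH:6]=[N:7]1` is the first reaction of the case discussed here, and `N[C@@:10]1([C:11](=O)O)[CH2:1][C@H:12]1N>>N/[C:10]([CH2:1][C:11](=O)O)=[CH:12]\N` is the second reaction. When two barriers are followed from electronic energy all the way to free energy, do they keep their order, and do they keep their distance from each other?

The reactant of the first reaction, `[H]/N=C(\C)C(O[CH3:4])[N+:7]#[C-:6]`, is an open-chain isocyanide. One saturated carbon carries, besides its own hydrogen, three groups: a methoxy group, an isocyano group and an imine carbon. The imine carbon in turn carries a methyl group and is doubly bonded to a nitrogen that holds a hydrogen. The labels mark the part that reacts. C4 is the carbon of the methoxy group and H4 is one of its three hydrogens. N7 is the nitrogen of the isocyano group, drawn with a formal positive charge, and C6 is its terminal carbon, drawn with a formal negative charge and with N7 for its one neighbour. Read across the arrow, C4-H4 breaks, C6-H4 forms and C4-C6 forms. The terminal carbon ends up joined both to the hydrogen and to the carbon that held it. The bond between C6 and N7 is drawn triple in the reactant and double in the product `[H]/N=C(\C)C1O[CH2:4][CH:6]=[N:7]1`, and both formal charges are gone there. The product holds a five-membered ring that contains one oxygen and one nitrogen, where the reactant held no ring at all. The imine side chain with its methyl group stands unchanged on both sides of the arrow.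

The reactant of the second reaction, `N[C@@:10]1([C:11](=O)O)[CH2:1][C@H:12]1N`, is a cyclopropane amino acid. Its ring consists of three carbons. They are C10, C1 and C12. C10 carries an amino group and the carboxylic acid group, whose carbon is C11; C1 is a methylene carbon; C12 carries a hydrogen and a further amino group. C10-C11 breaks and C1-C11 forms: the carboxylic acid group passes from one ring carbon to its neighbour. C12-C1 breaks, and with it the ring opens, while C10-C12 rises to a double bond. The product `N/[C:10]([CH2:1][C:11](=O)O)=[CH:12]\N` is an open chain. It has a carbon-carbon double bond with an amino group at each end, and C10 also carries the methylene carbon C1, now joined to the acid group.

Read off the drawings, the two cases share several traits. Every atom on the left of each arrow reappears on the right. Each molecule contains nitrogen and oxygen, in each a new carbon-carbon bond appears, and in each a bond between two named atoms is drawn with a different multiplicity on the two sides. They part company elsewhere. The first reaction closes a ring and the second reaction opens one. Two bonds form and one breaks in the first reaction; one forms and two break in the second reaction. Formal charges are drawn in the isocyanide alone. Of the features by which such pairs are sorted, one is singled out: in the first reaction a hydrogen is among the atoms whose bonds form or break, in the second reaction none is; both start from one molecule and end as one. The differences just read off the drawings stand beside that one.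

Next come the barriers. All barriers here stand at ωB97M-V/def2-TZVP on geometries from B3LYP-D3(BJ)/def2-SVP in the gas phase; each barrier is counted from the minimum at the reactant end of the path. Zero-point and thermal terms come from the frequencies at B3LYP-D3(BJ)/def2-SVP, at 298.15 K. For the first reaction, in kcal/mol: 61.1 in electronic energy, 59.1 with zero-point energy, 58.3 as an enthalpy, 60.2 as a free energy (harmonic, 1 atm), 60.1 as a free energy (low modes after Grimme, 1 M). From electronic energy to free energy, the second reaction's barrier in kcal/mol reads 65.5, 62.5 (zero-point energy added), 62.7 (enthalpy), 62.5 (free energy, harmonic, 1 atm), 62.4 (free energy, low modes after Grimme, 1 M).

In the calculation, zero-point energy shifts the second reaction's barrier by -3.0 kcal/mol and the first reaction's by -2.0 kcal/mol; 1.0 kcal/mol lies between the two steps, and the lower one is the second reaction's. Going from enthalpy to free energy (harmonic, 1 atm) moves the first reaction's barrier by +1.9 kcal/mol and the second reaction's by -0.2 kcal/mol: the first reaction's step is the higher by 2.1 kcal/mol. Where does each zero-point step lie among computed reactions of its own kind? The first reaction's zero-point step, -2.0 kcal/mol, lies above the last tenth of the 2,900 computed reactions from one molecule with a hydrogen among the atoms whose bonds form or break: median -3.7 kcal/mol, first and last tenth -5.5 kcal/mol and -2.6 kcal/mol. The second reaction's zero-point step, -3.0 kcal/mol, lies between the first and the last tenth of the 4,051 computed reactions from one molecule with no hydrogen among the atoms whose bonds form or break: median -1.8 kcal/mol, first and last tenth -3.3 kcal/mol and -0.8 kcal/mol. From 1 atm to 1 M neither free-energy barrier moves: in each reaction one species becomes one saddle point. On the opening question, in electronic energy the second reaction's barrier is the higher by 4.4 kcal/mol, in free energy (low modes after Grimme, 1 M) by 2.3 kcal/mol: the gap has shrunk by 2.1 kcal/mol. The zero-point step is not the lower where a hydrogen is among the atoms whose bonds form or break: against the run of pairs of this kind, of which 81 in 100 show it.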